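`CC(C)/[CH:4]=[S+:1]/[O-:5].C/[CH:9]=[CH:2]\c1ccco1>>CC(C)[C@H:4]1[S:1][O:5][C@H:2](c2ccco2)[C@@H:9]1C`

`CC(C)/[CH:4]=[S+:1]/[O-:5].CC/[CH:2]=[CH:9]\C>>CC[C@H:2]1[O:5][S:1][C@H:4](C(C)C)[C@H:9]1C`

Taken from left to right as drawn, the one reaction is a 1,3-dipolar cycloaddition of a sulfine (a thiocarbonyl oxide) to an alkene and so is the other.

The single change between the two: the group on C2 is a 2-furyl group in the 2-furyl member and an ethyl group in the ethyl member. The left-hand side of each member holds two separate molecules. One is the sulfine, identical in both: C4 carries an isopropyl group and is double-bonded to S1, and S1 is bonded to O5, with a formal plus on S1 and a formal minus on O5. The other is an alkene, with C9 double-bonded to C2 and a methyl group on C9. The right-hand side of each member holds one molecule, with a ring of five atoms running C4, S1, O5, C2, C9 and back to C4. Two bonds are new there: C4-C9 forms, and O5-C2 forms. C4-S1 drops to a single bond, C9-C2 drops to a single bond, and the formal charges on S1 and O5 are gone. Every pair of atoms bonded on the left-hand side is still bonded on the right-hand side. The changed group sits directly on C2, an atom whose bonds change, on both sides of both members. On the left-hand side C2 is an alkene carbon; on the right-hand side it is the ring carbon between O5 and C9. The remaining atoms of the group lie further off.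

The four numbers rest on the structures optimised at B3LYP-D3(BJ)/def2-SVP; either member's reaction energy is a difference between the separate, relaxed molecules of the two sides: right-hand side less left-hand side; a difference of 1.0 kcal/mol or less is too close to call; above that, the lower reaction energy is the more negative or less positive one; the reaction energies compared are electronic ones, for the gas phase.

At B3LYP-D3(BJ)/def2-SVP, -39.3 kcal/mol is computed as the reaction energy of the 2-furyl member, -46.1 kcal/mol as that of the ethyl member; the ethyl member's reaction energy is the lower of the two, by 6.8 kcal/mol.

Taken at B3LYP-D3(BJ)/def2-TZVP, the reaction energy is -21.0 kcal/mol in the 2-furyl member's case and -27.4 kcal/mol in the ethyl member's: the ethyl member is lower in reaction energy by 6.4 kcal/mol.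

The difference, the ethyl member's reaction energy less the 2-furyl member's, is what a formal exchange would cost or give: the ethyl member's reaction forwards together with the 2-furyl member's backwards.

The 2-furyl member's reaction energy shifts by +18.3 kcal/mol between B3LYP-D3(BJ)/def2-SVP and B3LYP-D3(BJ)/def2-TZVP; the ethyl member's shifts by +18.7 kcal/mol; with its sign, the difference is -6.8 kcal/mol before and -6.4 kcal/mol after the change, 0.4 kcal/mol apart.

In this class, where 480 pairs of 376 reactions are counted, a pair's difference changes by a median of 0.6 kcal/mol, against 18.3 kcal/mol for a reaction energy alone, both as sizes; in eight pairs out of ten the change is 1.5 kcal/mol or less; for the 374 pairs that can be ranked at B3LYP-D3(BJ)/def2-SVP, the ranking at B3LYP-D3(BJ)/def2-TZVP is the same in 329, reversed in 2 and too close to call in 43; this pair is part of that count.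

For one more pair from the class, carry the difference at B3LYP-D3(BJ)/def2-SVP over unchanged; eight times out of ten the difference at B3LYP-D3(BJ)/def2-TZVP lies within 1.5 kcal/mol of that; of the 374 ranked pairs the ranking survives in 329; one reaction energy alone shifts by 18.3 kcal/mol in the median, at least double the 0.6 kcal/mol of a difference; what is measured is the change of level, not the error of either level.

This pair: a change of 0.4 kcal/mol in the difference, within the 1.5 kcal/mol that covers eight pairs in ten; and the ethyl member keeps the lower reaction energy from B3LYP-D3(BJ)/def2-SVP to B3LYP-D3(BJ)/def2-TZVP.

How often such an estimate holds was counted on some computed cases of the class; for further cases it may hold less often.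

On the same geometries the more reliable ωB97M-V/def2-TZVP gives reaction energies of -32.4 kcal/mol for the 2-furyl member and -37.3 kcal/mol for the ethyl member.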